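`CS[C:5]([O:1][C@@H:6](CC(F)F)[CH2:4]C)=[S:8]>>C/[CH:4]=[CH:6]\CC(F)F.CS[C:5](=[O:1])[SH:8]`

`COC(=O)CC[C@@H:6]([CH2:4]C)[O:1][C:5](SC)=[S:8]>>COC(=O)CC/[CH:6]=[CH:4]\C.CS[C:5](=[O:1])[SH:8]`

Read from left to right, both reactions drawn here are of one class: each is a Chugaev elimination.

What stays the same in the difluoromethyl member and the (methoxycarbonyl)methyl member is the reacting end: a secondary alcohol tied up as its methyl xanthate. Carbon C6 carries O1, and O1 is joined to the thiocarbonyl carbon C5, which holds the thione sulfur S8 and a methylthio group. C6 also carries C4, a methylene carbon with a methyl group on it, and H4 is one of the hydrogens of C4. In both reactions the H4-S8 bond forms, while the H4-C4 and C6-O1 bonds break. The reacting atoms H4, C4, C6, O1, C5 and S8 form a ring of six atoms at the transition state. C4-C6 rises to a double bond, O1-C5 rises to a double bond, and C5-S8 drops to a single bond.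

The one change lies outside that ring. C6 bears a methylene carbon, and on that methylene the difluoromethyl member has its difluoromethyl group, the (methoxycarbonyl)methyl member its (methoxycarbonyl)methyl group. The changed group stands one carbon removed from C6, on no atom that gains or loses a bond and next to none. Each reaction gives an alkene, drawn cis, and the same second product, in which C5 carries O1 as a carbonyl oxygen, the methylthio group and an S8-H4 thiol.

Both kinds of energy rest on the geometries computed at B3LYP-D3(BJ)/def2-SVP, and the harmonic frequencies are computed there too; the level and the medium stay the same throughout: B3LYP-D3(BJ)/def2-SVP, in the gas phase; the two barriers have the same kind of zero: the reactant at its lowest located minimum; gaps of 1.0 kcal/mol or less are left uncalled; a free energy here means 298.15 K and an ideal gas at 1 atm for every molecule.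

In electronic energy one finds a barrier of 36.9 kcal/mol for the difluoromethyl member and of 36.3 kcal/mol for the (methoxycarbonyl)methyl member; with 0.6 kcal/mol between the two, the barriers are too close to call.

The difluoromethyl member's barrier stands at 32.2 kcal/mol and the (methoxycarbonyl)methyl member's at 30.9 kcal/mol in free energy; between the two lies a gap of 1.3 kcal/mol, the (methoxycarbonyl)methyl member being the lower.

Going from electronic energy to free energy, the barrier of the difluoromethyl member moves by -4.7 kcal/mol, that of the (methoxycarbonyl)methyl member by -5.4 kcal/mol; with its sign, as the (methoxycarbonyl)methyl member's barrier less the difluoromethyl member's, the gap reads -0.6 kcal/mol and then -1.3 kcal/mol: a move of 0.7 kcal/mol.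

Over 119 counted pairs, made of 134 reactions of this class, the sizes of the moves have these medians: 5.3 kcal/mol for a barrier, 0.7 kcal/mol for a gap; for eight of ten gaps the move is 1.5 kcal/mol or less; taken over the 86 pairs whose gap is called in electronic energy: the same order in free energy in 69, the other order in none, too close to call in 17; this pair is among those counted.

With a further pair of the class in view, the gap in electronic energy carries over to free energy as it is, within 1.5 kcal/mol in eight cases of ten; a single barrier is another matter: its median move, 5.3 kcal/mol, is at least twice the gap's, 0.7 kcal/mol; how true the harmonic treatment is lies outside these numbers.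

This pair's gap moves by 0.7 kcal/mol, within the allowance of 1.5 kcal/mol; the order of the two is too close to call in electronic energy and called in free energy, with the (methoxycarbonyl)methyl member the lower.

How often such an estimate holds was counted on some computed cases of the class; for further cases it may hold less often.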